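`CC(C)C1([S@@H+:8][SiH2-:5])CC1>>CC(C)C1([S:8][SiH3:5])CC1`

`CC(C)(C)C1([S@@H+:8][SiH2-:5])CC1>>CC(C)(C)C1([S:8][SiH3:5])CC1`

Each of the two reactions drawn here, read from left to right, is a shift of a hydrogen from sulfur to silicon in the Lewis adduct of a silylene with a single thiol molecule, the second half of the insertion into the S-H bond, computed in the gas phase.

The single change between the two structures is one group: the isopropyl member has an isopropyl group where the tert-butyl member has a tert-butyl group. In each member that group stands on a carbon of a three-membered carbon ring. The same ring carbon bears S8, and the group therefore sits on the atom next to S8, one atom removed from the reacting centre, on an atom that neither gains nor loses a bond. In both reactants S8 carries a formal positive charge and is bonded to that ring carbon, to H8 and to Si5, while Si5 carries a formal negative charge and two further hydrogens. In the same step the Si5-H8 bond forms and the S8-H8 bond breaks. Each product is a neutral molecule in which S8 joins the ring carbon to Si5, and Si5 bears three hydrogens.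

Every barrier below is an electronic energy in the gas phase; the zero of both barriers is the reactant at its lowest located minimum; a gap is called only where it is larger than 1.0 kcal/mol; the energies at both levels rest on the geometries optimised at B3LYP-D3(BJ)/def2-SVP. At B3LYP-D3(BJ)/def2-SVP one finds a barrier of 15.8 kcal/mol for the isopropyl member and of 17.5 kcal/mol for the tert-butyl member: the two lie 1.7 kcal/mol apart, and the isopropyl member has the lower barrier. The barriers at B3LYP-D3(BJ)/def2-TZVP are 17.2 kcal/mol for the isopropyl member and 19.0 kcal/mol for the tert-butyl member, a gap of 1.8 kcal/mol with the isopropyl member as the lower. The change from B3LYP-D3(BJ)/def2-SVP to B3LYP-D3(BJ)/def2-TZVP moves the isopropyl member's barrier by +1.4 kcal/mol and the tert-butyl member's by +1.5 kcal/mol; with its sign, as the tert-butyl member's barrier less the isopropyl member's, the gap reads +1.7 kcal/mol and then +1.8 kcal/mol: a move of 0.1 kcal/mol. Across 123 counted pairs of 117 reactions in this class, the same change of level moves a barrier by 1.3 kcal/mol in the median and a pair's gap by 0.2 kcal/mol, sizes without sign; eight of ten gaps move by 0.4 kcal/mol or less; where the gap is called at B3LYP-D3(BJ)/def2-SVP, in 50 pairs, the order holds at B3LYP-D3(BJ)/def2-TZVP in 41, turns in none and is too close to call in 9; the class's count takes in this pair too. For a further pair of this class, what the gap is at B3LYP-D3(BJ)/def2-SVP serves as the estimate at B3LYP-D3(BJ)/def2-TZVP, and eight of ten stay within 0.4 kcal/mol of that; a single barrier is another matter: its median move, 1.3 kcal/mol, is at least twice the gap's, 0.2 kcal/mol; what is counted is what the change of level does to a pair's gap, not the error of either level. Here the gap moves by 0.1 kcal/mol, which is within the allowance of 0.4 kcal/mol; the isopropyl member has the lower barrier at B3LYP-D3(BJ)/def2-SVP and at B3LYP-D3(BJ)/def2-TZVP alike: the order holds.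

How often such an estimate holds was counted on some computed cases of the class; for further cases it may hold less often.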